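Start with the bonds in this step: `[CoH:4]<-1(<-[CH2:5]=[CH:1]1CSc1nnc(s1)NC(=O)Nc1ccc(c(c1)C(F)(F)F)Cl)(<-[C-:3]#[O+])(<-[C-]#[O+])<-[C-]#[O+]>>[Co:4](<-[C-:3]#[O+])(<-[C-]#[O+])([C@@H:1]([CH3:5])CSc1sc(nn1)NC(Nc1ccc(Cl)c(C(F)(F)F)c1)=O)<-[C-]#[O+]`. C5-H4 forms while Co4-H4 and Co4-C5 turn into an agostic contact. The drawing leaves it out, but at the end H4 and C5 are still held by Co4, an agostic contact. The drawing shows an insertion of an alkene into a cobalt-hydrogen bond that gives the branched alkyl. An arrow in the drawing marks a ligand atom that lends electrons to the metal, and neighbouring carbons with arrows are held side-on as one unit. At the start Co4 holds three carbon monoxide ligands, and H4 and the alkene C1-C5 sit on the metal with them. The alkene carbon C1 carries a thioether chain that ends in a thiadiazole ring, a urea and an aryl ring with chlorine and trifluoromethyl groups. At the start the alkene is already lined up with the bond from Co4 to H4. On Co4, C3 starts opposite H4, and at the end it stands beside H4.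

Both energies and geometries stem from OrbMol v2, a neural network potential; OrbMol v2 was fitted to ωB97M-V/def2-TZVPD, and a small network taught at this level on like steps corrected both geometries and energies. The complex was taken as a singlet at all three points.

The forecaster had the structures, the type of step, the method and a remark on the start, but no number. The forecaster reasoned that the carbon monoxide ligands left the metal electron-poor and H4 fairly acidic and loosely held. It judged that C3 competed only weakly with H4 across the metal, while H4 itself pulled strongly on that axis. It expected a small barrier, as the alkene needed little reorganisation and hydrogen migrates easily, its spherical orbital bonding in several directions at once. It reasoned that placing the metal on the substituted carbon C1 cost some strain, with the thioether chain and the neighbouring carbonyl ligands crowding each other, whereas the sulfur had only a mild effect and the distant urea and aryl groups offered little beyond dispersion contacts. It judged that the product, an electron-deficient alkyl with a vacant site, won back some energy through an agostic contact or weak contact with sulfur. It still expected only modest exothermicity, as the alkene donation was lost and a secondary metal-carbon bond is weak. For the saddle point it expected a tight arrangement of metal, hydrogen and carbon, with the metal-hydrogen bond stretched only modestly and the forming carbon-hydrogen bond still long.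

Barriers are counted from the first minimum, in gas-phase electronic energy. The step passes through a saddle point 1.9 kcal/mol above the start. The path was traced from a single initial conformer. On the barrier the forecaster gave 8.0 kcal/mol, which is 6.1 kcal/mol too high. The end lies 6.5 kcal/mol below the start, which leaves a return barrier of 8.4 kcal/mol. The forecast of -4.0 kcal/mol for end minus start turned out 2.5 kcal/mol too high. In one direction, forward or back, the barrier lies near the error of the method.

Turning to the lengths, at the transition state C5-H4 is 1.63 Å, after the step 1.16 Å. On C5-H4 at the saddle the forecaster gave 1.65 Å, which is 0.02 Å too long. Before the step Co4-H4 is 1.48 Å, at the transition state 1.50 Å, after the step 1.76 Å. The forecast of 1.52 Å for Co4-H4 at the saddle point lay 0.02 Å too long. Co4-C5 moves from 2.18 Å before the step to 2.11 Å at the transition state and to 2.21 Å after the step. C1-C5 goes from 1.37 Å through 1.40 Å at the transition state to 1.50 Å. Co4-C1 goes from 2.08 Å at the transition state to 1.97 Å after the step, and Co4-C3 runs from 1.81 Å through 1.80 Å at the transition state to 1.78 Å. The angle C1-Co4-H4 is 88° at the saddle. At the transition state the angle Co4-H4-C5 comes to 85°.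

Some limits belong in your notes. Electronic energies contain no zero-point energy, while a hydrogen moves in this step. One arrangement of the ligands was computed. The other steps of the cycle were not computed. No other reactive group of the molecule was examined. The drawing fixed which carbon ends on cobalt, and the calculation did not choose it.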